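`C=C/[CH:4]=[N+:5](/C)[O-:7].CC/[CH:3]=[N:9]/C`

Look at the ring of five atoms in which the bonds change: C4, N5 and O7 on one molecule, C3 and N9 on the other. You start from the reaction as drawn: `C=C/[CH:4]=[N+:5](/C)[O-:7].CC/[CH:3]=[N:9]/C>>C=C[C@H:4]1[N:5](C)[O:7][C@H:3](CC)[N:9]1C`. As drawn, from left to right, this step is a 1,3-dipolar cycloaddition of a nitrone to an imine.

Now read the structures. C4 carries the vinyl group, and C3 carries the ethyl group. C4-N9 forms, and O7-C3 forms. C4-N5 drops to a single bond. N9-C3 drops to a single bond. The formal charges on N5 and O7 are gone in the product. The saddle point we take is the endo one.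

So how high is the barrier of this step? And what happens to that number when you quote another kind of energy, another level or a solvent? We need a starting convention. Energies are given in electronic energy at ωB97M-V/def2-TZVP//B3LYP-D3(BJ)/def2-SVP in the gas phase and a barrier is counted from the separated molecules, unless something else is named. For the bare electronic energy, the calculation gives a barrier of 20.4 kcal/mol at ωB97M-V/def2-TZVP//B3LYP-D3(BJ)/def2-SVP in the gas phase, in electronic energy, above the separated molecules.

Zero-point energy comes in next, and the step stands at a barrier of 21.9 kcal/mol at ωB97M-V/def2-TZVP//B3LYP-D3(BJ)/def2-SVP in the gas phase, in electronic energy with zero-point energy, above the separated molecules. What about enthalpy? There you find a barrier of 21.2 kcal/mol at ωB97M-V/def2-TZVP//B3LYP-D3(BJ)/def2-SVP in the gas phase, in enthalpy, above the separated molecules. And free energy? Here the step has a barrier of 35.4 kcal/mol at ωB97M-V/def2-TZVP//B3LYP-D3(BJ)/def2-SVP in the gas phase, in free energy (harmonic, 1 atm), above the separated molecules.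

What are low modes after Grimme? Each vibration gets an entropy between that of a harmonic oscillator and that of a free rotor, closer to the rotor the softer the vibration, while zero-point energy and enthalpy stay harmonic. With this treatment you arrive at a barrier of 35.8 kcal/mol at ωB97M-V/def2-TZVP//B3LYP-D3(BJ)/def2-SVP in the gas phase, in free energy (low modes after Grimme, 1 atm), above the separated molecules.

Now take the other standard state. The harmonic treatment comes out as a barrier of 33.5 kcal/mol at ωB97M-V/def2-TZVP//B3LYP-D3(BJ)/def2-SVP in the gas phase, in free energy (harmonic, 1 M), above the separated molecules. The treatment after Grimme comes out as a barrier of 33.9 kcal/mol at ωB97M-V/def2-TZVP//B3LYP-D3(BJ)/def2-SVP in the gas phase, in free energy (low modes after Grimme, 1 M), above the separated molecules.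

Keep the geometries and try other levels. On the geometries optimised at B3LYP-D3(BJ)/def2-SVP, the saddle point's and those of the minima on both sides, the barrier in electronic energy above the separated molecules in the gas phase comes to 18.0 kcal/mol at B3LYP-D3(BJ)/def2-SVP, 23.4 kcal/mol at B3LYP-D3(BJ)/def2-TZVP, 21.6 kcal/mol at M06-2X/def2-TZVP, 16.9 kcal/mol at PBE0-D3(BJ)/def2-SVP and 20.4 kcal/mol at ωB97M-V/def2-TZVP. How far does each stand from the level of the geometry? Take them in turn. In electronic energy in the gas phase, the change from B3LYP-D3(BJ)/def2-SVP to B3LYP-D3(BJ)/def2-TZVP//B3LYP-D3(BJ)/def2-SVP raises the barrier, counted from the separated molecules, by 5.4 kcal/mol. Then, in electronic energy in the gas phase, the change from B3LYP-D3(BJ)/def2-SVP to M06-2X/def2-TZVP//B3LYP-D3(BJ)/def2-SVP raises the barrier, counted from the separated molecules, by 3.6 kcal/mol. And in electronic energy in the gas phase, the change from B3LYP-D3(BJ)/def2-SVP to PBE0-D3(BJ)/def2-SVP//B3LYP-D3(BJ)/def2-SVP lowers the barrier, counted from the separated molecules, by 1.1 kcal/mol.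

Last, place the step in a continuum solvent, one model at a time. The barrier, counted from the separated molecules, rises by 2.0 kcal/mol on the way from the gas phase into a conductor-like polarizable continuum model of toluene, at B3LYP-D3(BJ)/def2-SVP, in electronic energy. Then, the barrier, counted from the separated molecules, rises by 2.2 kcal/mol on the way from the gas phase into the SMD (solvation model based on density) continuum model of toluene, at B3LYP-D3(BJ)/def2-SVP, in electronic energy. For the other solvent, the barrier, counted from the separated molecules, rises by 3.8 kcal/mol on the way from the gas phase into a conductor-like polarizable continuum model of acetonitrile, at B3LYP-D3(BJ)/def2-SVP, in electronic energy. And the barrier, counted from the separated molecules, rises by 3.2 kcal/mol on the way from the gas phase into the SMD (solvation model based on density) continuum model of acetonitrile, at B3LYP-D3(BJ)/def2-SVP, in electronic energy.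

Where does the step lead? It leads to the closed ring of `C=C[C@H]1N(C)O[C@H](CC)N1C`. The step has a reaction energy of -5.1 kcal/mol at B3LYP-D3(BJ)/def2-SVP in the gas phase, in electronic energy, between the minima at the two ends of the path. It also has a reaction energy of -13.2 kcal/mol at ωB97M-V/def2-TZVP//B3LYP-D3(BJ)/def2-SVP in the gas phase, in electronic energy, between the minima at the two ends of the path.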